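I begin where the forecaster began: `c1cc(OC)ccc1-n1c(nnc1S)[CH2:1]n1nc(c(nc1=O)-c1ccccc1)-c1ccccc1.c1c2c(ccc1)C(=O)[N:4](C2=O)[O:5]>>c1(-c2ccccc2)c(-c2ccccc2)nn(c(n1)=O)[CH:1]c1n(-c2ccc(OC)cc2)c(S)nn1.c1cc2c(cc1)C(=O)[N:4](C2=O)[OH:5]`. The forecaster was shown the drawings, the bonds that change, the method and what was asked, but no number. As drawn, the step is a hydrogen atom transfer to the phthalimide N-oxyl radical.

The forecaster thought of O5 as an electrophilic oxygen radical. I follow that reasoning step by step. The forecaster reasoned that the radical at C1 would spread into the triazole ring. It expected some help from the attached ring nitrogen as well. The forecaster reasoned that the neighbouring carbonyl group and the ring would tie up that lone pair, so the help should be limited. The forecaster expected the C1-H1 bond to be clearly weaker than an ordinary alkane bond and comparable to a benzylic one. It expected a fairly strong oxygen-hydrogen bond in the hydroxyimide, so the step should be close to thermoneutral.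

The polar side looked less kind to the forecaster. The forecaster reasoned that the oxyl would pull electron density from the carbon. It argued that both rings on C1 were electron-poor, so positive charge there should be poorly stabilized. That should raise the barrier somewhat above that of an electron-rich benzylic donor. The forecaster fixed a value for the barrier on those points.

The lengths came next for the forecaster. The forecaster pictured a central transition state from the nearly balanced energies. It reasoned that a carbon-hydrogen distance would naturally exceed an oxygen-hydrogen distance at equal bond order. The forecaster expected C1-H1 to be the longer of the two.

Now I turn to the numbers. The scale is gas-phase electronic energy, from the two partners' complex. The source of both energies and geometries is OrbMol v2 (a neural network potential). The potential was fitted to ωB97M-V/def2-TZVPD. A small network taught on like steps at the potential's target DFT level adjusted the electronic energies and left the geometries unchanged.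

I take the energy balance now. This step carries a -3.2 kcal/mol reaction energy between the two end minima, with the products together as one complex.

Next I want the height. The computation finds a barrier of 20.1 kcal/mol. The blind guess of 15.0 kcal/mol for the barrier lies 5.1 kcal/mol under the calculated value. Just one starting arrangement and conformer of the partners was followed.

I commit to the geometry now. The oxyl's own bond is my next stop, so I take N4-O5. Its three values are N4-O5 at 1.25 Å in the path's first minimum, N4-O5 at 1.32 Å at the saddle and N4-O5 at 1.37 Å at the path's product end.

H1-O5 is the new bond. The product has an H1-O5 distance of 0.98 Å at the product end of the path, and the saddle point has H1-O5 at 1.23 Å in the transition structure. The guess of 1.21 Å for H1-O5 is 0.02 Å shorter than the calculated value.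

One bond remains. C1-H1 breaks in this step. The reactant has C1-H1 of length 1.09 Å at the reactant end of the path, and the saddle point has a C1-H1 distance of 1.31 Å at the saddle point. The forecast of 1.28 Å for C1-H1 is 0.03 Å shorter than the calculated value. The electronic energies include no zero-point energy, while a hydrogen moves in this step. A hydrogen bond that is not drawn joins the former H1 to a carbonyl oxygen (three bonds from C1) at the end.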